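Look at the two molecules before you think about any energy. In `C[CH:7]=[N+:8]=[N-:9]` the carbon C7 bears a methyl group and a hydrogen, and it is joined through N8 to the terminal nitrogen N9. In `COC(=O)[C:4]#[C:3]C(F)(F)F` the triple bond lies between C4, which carries the methyl ester group, and C3, which carries the trifluoromethyl group. What has to happen to reach `COC(=O)[C:4]1=[C:3](C(F)(F)F)[N:9]=[N:8][C@@H:7]1C`? C7-C4 forms and N9-C3 forms, and the reacting atoms form a ring of five atoms at the transition state. C4-C3 drops to a double bond, and C7-N8 drops to a single bond.

How high is the saddle point, then? You cannot answer until you say which kind of energy you mean and where you start counting. Here is the convention: barriers are counted from the separated molecules; unless something else is named they are given in electronic energy, in the gas phase, at ωB97M-V/def2-TZVP//B3LYP-D3(BJ)/def2-SVP. On that footing the calculation finds a 4.1 kcal/mol barrier in electronic energy above the separated molecules at ωB97M-V/def2-TZVP//B3LYP-D3(BJ)/def2-SVP in the gas phase.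

Now walk through the kinds of energy with the same starting point. With the vibrational ground level included you get a 5.3 kcal/mol barrier in electronic energy with zero-point energy above the separated molecules at ωB97M-V/def2-TZVP//B3LYP-D3(BJ)/def2-SVP in the gas phase. The thermal terms then give a 4.8 kcal/mol barrier in enthalpy above the separated molecules at ωB97M-V/def2-TZVP//B3LYP-D3(BJ)/def2-SVP in the gas phase. What does the free energy do? The same saddle point now stands as a 19.3 kcal/mol barrier in free energy (harmonic, 1 atm) above the separated molecules at ωB97M-V/def2-TZVP//B3LYP-D3(BJ)/def2-SVP in the gas phase. For the size of this move taken on the geometry level itself, going from electronic energy to free energy (harmonic, 1 atm) at B3LYP-D3(BJ)/def2-SVP in the gas phase raises the barrier, counted from the separated molecules, by 15.2 kcal/mol. Treat the low modes differently and the computed value is a 19.2 kcal/mol barrier in free energy (low modes after Grimme, 1 atm) above the separated molecules at ωB97M-V/def2-TZVP//B3LYP-D3(BJ)/def2-SVP in the gas phase.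

One choice remains within the free energy. The standard state is the reference concentration or pressure at which every species is taken to be present when its free energy is quoted. At the molar reference you read a 17.4 kcal/mol barrier in free energy (low modes after Grimme, 1 M) above the separated molecules at ωB97M-V/def2-TZVP//B3LYP-D3(BJ)/def2-SVP in the gas phase.

And from where do you count? There is a second place to start, and you meet it now. The optimised structures yield a 9.4 kcal/mol barrier in electronic energy above the complex of the two partners at ωB97M-V/def2-TZVP//B3LYP-D3(BJ)/def2-SVP in the gas phase. In free energy the same zero leads to a 10.7 kcal/mol barrier in free energy (low modes after Grimme, 1 M) above the complex of the two partners at ωB97M-V/def2-TZVP//B3LYP-D3(BJ)/def2-SVP in the gas phase. How far apart do the two zeros lie on the geometry level? There counted from the complex of the two partners the barrier in electronic energy at B3LYP-D3(BJ)/def2-SVP in the gas phase is 7.9 kcal/mol higher than counted from the separated molecules. One caution: in a basis of this size each partner borrows the other's basis functions once the two are close, which lowers the complex and the transition state by a few kcal/mol against the separated molecules (basis-set superposition).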